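Two bonds have to break in `C[n:5]1[n:3][c:8](-c2c(F)c(F)c(F)c(F)c2F)[o:6][c:9]1=O>>C[N-:5][N+:3]#[C:8]c1c(F)c(F)c(F)c(F)c1F.O=[C:9]=[O:6]`: C8-O6 and N5-C9. The step drawn here, read from left to right, is a loss of carbon dioxide from a 1,3,4-oxadiazol-2(3H)-one to a nitrile imine. The reactant `C[n:5]1[n:3][c:8](-c2c(F)c(F)c(F)c(F)c2F)[o:6][c:9]1=O` is a five-membered ring whose atoms run N5, N3, C8, O6, C9 and close on N5. N5 carries a methyl group and is bonded to N3 and C9 in the ring. N3 has no substituent. C8 carries a pentafluorophenyl group, a benzene ring with fluorine on all five of its remaining carbons, and is bonded to N3 by a double bond and to O6 by a single bond. O6 is the ring oxygen between C8 and C9. C9 is a carbonyl carbon: beyond its two ring bonds it has a doubly bonded exocyclic oxygen, which bears no label. The reactant has no formal charges. The aryl ring has no bond among those that change, and no bond forms between atoms that were apart in the reactant. Breaking C8-O6 and N5-C9 cuts the five-membered ring into two fragments, one with the three ring atoms N5, N3 and C8, the other with the two ring atoms O6 and C9. The first fragment is the open chain `C[N-:5][N+:3]#[C:8]c1c(F)c(F)c(F)c(F)c1F`: C8 keeps its aryl group and now has a triple bond to N3, N3 bears a formal positive charge, and N5, with its methyl group, bears a formal negative charge. The second fragment is `O=[C:9]=[O:6]`: C9-O6 rises to a double bond, and C9 now bears two double bonds to oxygen. Gas phase, electronic energies, barriers from the reactant at its lowest located minimum; the geometries come from B3LYP-D3(BJ)/def2-SVP. At B3LYP-D3(BJ)/def2-SVP this step's barrier is 52.8 kcal/mol, at ωB97M-V/def2-TZVP 59.5 kcal/mol: a move by +6.7 kcal/mol. Its class, 35 steps computed alike, has a median of +5.6 kcal/mol for that change, with eight of ten from +5.1 kcal/mol to +6.7 kcal/mol: this step lies at the upper edge of that span. In eight of ten or more of these steps the class's median, added to the barrier at B3LYP-D3(BJ)/def2-SVP, gave the barrier at ωB97M-V/def2-TZVP to within 1.1 kcal/mol: on a next step of the class computed alike allow for that much. Held against this step: the sum, 58.4 kcal/mol, lies 1.1 kcal/mol from the barrier at ωB97M-V/def2-TZVP, 59.5 kcal/mol: inside the allowance.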